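`C[CH:3]1[CH2:6][NH:2][CH:1]1N`

Which bonds have to break and which have to gain order among C1, N2, C3 and C6 in `C[CH:3]1[CH2:6][NH:2][CH:1]1N>>C/[CH:3]=[CH:1]/N.[NH:2]=[CH2:6]`?

In this step a carbon-carbon bond breaks, a carbon-nitrogen bond breaks, a carbon-carbon single bond becomes a double bond and a carbon-nitrogen single bond becomes a double bond; the steps of its class, steps that start from one molecule, taken from two public data sets and computed anew, all share this pattern of bonds between the same elements. The class takes in which changing bonds share an atom and leaves out all else in a structure; in size the members go up to 9 non-hydrogen atoms.

What is the starting molecule? `C[CH:3]1[CH2:6][NH:2][CH:1]1N` is a saturated four-membered ring of three carbon atoms and one nitrogen atom, N2, which carries a hydrogen. C1 stands between N2 and C3 and bears an amino group and a hydrogen. C3 bears a methyl group and a hydrogen. C6 is the methylene carbon that links C3 to N2.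

Which ring bonds are lost? C3-C6 breaks and C1-N2 breaks. These two bonds share no atom, and with both gone the ring falls into two fragments: C1 with C3, and C6 with N2.

What is new in the products? C1-C3 rises to a double bond in `C/[CH:3]=[CH:1]/N`, with the methyl group on C3 and the amino group on C1 trans across it as drawn. C6-N2 rises to a double bond in `[CH2:6]=[NH:2]`, where C6 bears two hydrogens and N2 one.

What do the reacting atoms form at the saddle point? They form a ring of four atoms.

The two barriers told here count from the minimum at the reactant end of the path; in this class one molecule passes through the saddle point; all at B3LYP-D3(BJ)/def2-SVP in the gas phase, the geometries and harmonic frequencies too. No vibration is ever at rest; what all of them keep at absolute zero is the zero-point energy, and its change enters the barrier.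

This step has an electronic barrier of 67.5 kcal/mol; with zero-point energy it stands at 63.7 kcal/mol: a correction of -3.8 kcal/mol.

Over 77 counted steps of the class: a median correction of -3.1 kcal/mol, -3.9 kcal/mol to -1.9 kcal/mol for four in five; this step's correction lies inside that range.

An estimate for a further step of the class: its electronic barrier with 3.1 kcal/mol taken off, give or take 1.2 kcal/mol; at least four counted steps in five bear that out.

For this step the median correction gives 64.4 kcal/mol, the computed barrier 63.7 kcal/mol: a gap of 0.7 kcal/mol, inside the margin.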